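`COc1ccc([C:4]#[N+:5][CH-:2][C:1](C2CC2)=[O:7])cc1`

The para-methoxyphenyl group sits on C4 and the cyclopropyl group on C1 in `COc1ccc([C:4]#[N+:5][CH-:2][C:1](C2CC2)=[O:7])cc1>>COc1ccc(-[c:4]2[n:5][cH:2][c:1](C3CC3)[o:7]2)cc1`. As drawn, from left to right, this step is a ring closure of a C-acyl nitrile ylide to an oxazole.

What links these two carbons in the reactant? A chain runs from C4 through N5 and C2 to C1. C4 is joined to N5 by a triple bond, and N5 carries the formal positive charge. C2 holds one hydrogen and the formal negative charge. C1 is a carbonyl carbon, doubly bonded to O7, and it carries the cyclopropyl group beside that oxygen.

Which atoms meet? The open chain has five atoms from end to end, with C4 at one end and O7 at the other. C4-O7 forms, and it is the one new bond of the drawing.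

What becomes of the bonds next to it? C1-O7 drops to a single bond. C2-C1 rises to a double bond. C4-N5 is drawn triple in the reactant and double in a Kekulé drawing of the product. Both formal charges are gone from the right-hand side.

What is new in the product? It holds a neutral five-membered oxazole ring, with O7 bridging C1 and C4. C4 now bears both ring heteroatoms, N5 and O7, next to its para-methoxyphenyl group. C1 now bears the ring oxygen O7 and the cyclopropyl group as a ring carbon.

Both barriers start from the reactant at its lowest located minimum; B3LYP-D3(BJ)/def2-SVP is the level of geometries, harmonic frequencies and energies alike; the gas is ideal, 1 atm, 298.15 K; in this class one molecule passes through the saddle point. A Gibbs free energy of activation adds to the electronic barrier the changes in zero-point energy, thermal enthalpy and, times minus the temperature, entropy. In free energy the barrier of this step reads 2.2 kcal/mol, in electronic energy 1.3 kcal/mol: they differ by the correction, +0.9 kcal/mol. The entropy term alone comes to +1.6 kcal/mol: a single molecule keeps its translation and nearly all its rotation on the way to the saddle point. 54 of this class's steps give a median correction of +0.9 kcal/mol; their middle four fifths span 0.0 kcal/mol to +1.6 kcal/mol; the step told here lies inside that range. Expect a further step's barrier in free energy to be its electronic barrier plus 0.9 kcal/mol, with a margin of 0.9 kcal/mol, as in at least four of five counted steps of the class. Checked on this step itself: 2.2 kcal/mol from the rule, 2.2 kcal/mol from the calculation, a distance of 0.0 kcal/mol, inside the margin.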